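`CNC(=O)/[CH:2]=[CH:8]/[CH2:5][O:4][C:6](C)=[CH2:7]`

Six atoms carry all the change here: C2, C8, C5, O4, C6 and C7, which at the saddle point form a ring of six in a chair shape. The starting material `CNC(=O)/[CH:2]=[CH:8]/[CH2:5][O:4][C:6](C)=[CH2:7]` is an enol ether whose oxygen O4 is tied to the methylene C5, and C5 is joined through C8 to C2, the carbon next to the amide carbonyl. At the other end of the chain stands the methylene C7.

Reading the drawn structures through to `CNC(=O)[C@@H:2]([CH2:7][C:6](C)=[O:4])[CH:8]=[CH2:5]`, the bond C7-C2 forms and the bond O4-C5 breaks. C6-O4 rises to a double bond, giving the methyl ketone, and C5-C8 rises to a double bond, giving the vinyl group. C7-C6 drops to a single bond, and C8-C2 drops to a single bond as well. C2 ends up as a stereocentre bearing the amide, the vinyl group and the ketone side chain.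

A chemist planning this rearrangement asks two things. How high is the barrier, and how does the product compare in energy with the starting material? A further question comes with any quoted barrier: what does the number become when the level of theory is changed?

A word on conventions: what follows is electronic energy at B3LYP-D3(BJ)/def2-SVP in the gas phase wherever nothing else is named, with each barrier counted from the reactant at its lowest located minimum. For the climb to the chair saddle point the calculation finds a 26.4 kcal/mol barrier in electronic energy above the reactant at its lowest located minimum at B3LYP-D3(BJ)/def2-SVP in the gas phase. The rearrangement as a whole comes with a -20.6 kcal/mol reaction energy in electronic energy between the separate, relaxed molecules of the two sides at B3LYP-D3(BJ)/def2-SVP in the gas phase.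

Now the other levels, each as a single point on the structures optimised at the geometry's own level. Keeping the name of the functional and taking the other small basis set, in electronic energy in the gas phase, the change from B3LYP-D3(BJ)/def2-SVP to B3LYP-D3(BJ)/6-31G(d)//B3LYP-D3(BJ)/def2-SVP lowers the barrier, counted from the reactant at its lowest located minimum, by 1.5 kcal/mol. For the next name, in electronic energy in the gas phase, the change from B3LYP-D3(BJ)/def2-SVP to M06-2X/6-31G(d)//B3LYP-D3(BJ)/def2-SVP raises the barrier, counted from the reactant at its lowest located minimum, by 6.1 kcal/mol. Then come the two levels with the triple-zeta basis set. For one of them, in electronic energy in the gas phase, the change from B3LYP-D3(BJ)/def2-SVP to PBE0-D3(BJ)/def2-TZVP//B3LYP-D3(BJ)/def2-SVP raises the barrier, counted from the reactant at its lowest located minimum, by 2.4 kcal/mol. For the other, in electronic energy in the gas phase, the change from B3LYP-D3(BJ)/def2-SVP to ωB97X-D/def2-TZVP//B3LYP-D3(BJ)/def2-SVP raises the barrier, counted from the reactant at its lowest located minimum, by 6.4 kcal/mol. Set side by side, the barrier in electronic energy above the reactant at its lowest located minimum in the gas phase, always with the saddle point and the minima on both sides as optimised at B3LYP-D3(BJ)/def2-SVP, comes to 26.4 kcal/mol at B3LYP-D3(BJ)/def2-SVP, 24.9 kcal/mol at B3LYP-D3(BJ)/6-31G(d), 32.5 kcal/mol at M06-2X/6-31G(d), 28.8 kcal/mol at PBE0-D3(BJ)/def2-TZVP and 32.8 kcal/mol at ωB97X-D/def2-TZVP.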